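The forecaster had before it the drawn structures, the list of bonds that change, and the level and medium of the question; it had no geometry of the saddle point and no energy. The reactant is `C=[C:8]1C[N:7]=[CH:2][O:9]1`, a ring of five atoms that carries a methylene group outside the ring on C8. The product is `C=[C:8]1C[N:7]1[CH:2]=[O:9]`, a ring of three atoms with the same methylene group on C8 and a formyl group on N7. Between the two drawings C8-N7 forms and C8-O9 breaks. The reacting atoms C8, N7, C2 and O9 make up a ring of four atoms at the transition state.

The forecaster reasoned that the lone pair on N7 would attack C8 while oxygen departs. It reasoned that the pair released onto O9 would fold back toward C2, so that a formyl group on nitrogen would result. The forecaster argued that giving up the ring of five atoms for a ring of three atoms with an exocyclic double bond should cost energy. It thought that the exchange of multiple bonds among carbon, nitrogen and oxygen would be roughly neutral and could not pay that cost. The forecaster concluded that the product should lie above the reactant, and it inferred that the transition state would be late. It pictured the new bond to nitrogen as already substantially made and the bond to oxygen as stretched, with the two distances expected to be close to each other. The forecaster held that the methylene group would help only slightly by stabilising cationic character at C8. From these considerations it guessed a barrier and the two lengths.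

Now the geometry of the saddle point. The calculation gives 2.14 Å for C8-N7 and 2.45 Å for C8-O9 at the transition state. For what follows on bonding, the bond orders are of Wiberg's kind, in the IAO basis and the charges are IAO charges, at B3LYP-D3(BJ)/def2-SVP on the data set's geometries. The calculation assigns a C8-N7 bond order of 0.39 at the transition state and a C8-O9 bond order of 0.16. On how far each has come: C8-N7 stands at 38% of its change in bond order, and C8-O9 stands at 85% of its change in bond order. The comparison of the two shares is explicit: at the transition state, C8-O9 is further along than C8-N7. For the pair as a whole, the two forming and breaking bonds have made 61% of their change in bond order on average at the transition state, and the calculation gives a synchronicity of 0.62 at the transition state. The two bonds at C2 appear with a C2-O9 bond order of 1.59 at the transition state and a C2-N7 bond order of 1.38. The charges the calculation gives are a charge of 0.22 e on C8, a charge of -0.50 e on O9 and a charge of -0.39 e on N7.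

The energies need their convention stated: what follows is electronic energy at B3LYP-D3/TZVP in the gas phase wherever nothing else is named, with each barrier counted from the reactant as the data set optimised it on its own. The energies are the RGD1 data set's own, at B3LYP-D3/TZVP; the set assigned the saddle point to this reaction with a trained classifier and reports no path followed from it at a DFT level; bond orders and charges are ours, at B3LYP-D3(BJ)/def2-SVP on the data set's geometries. What ties this saddle point to the two drawn sides is limited to what that sentence says. The calculation gives a 64.9 kcal/mol barrier in electronic energy at B3LYP-D3/TZVP in the gas phase (above the reactant as the data set optimised it on its own). For the balance between the two sides it gives a reaction energy of 24.1 kcal/mol in electronic energy at B3LYP-D3/TZVP in the gas phase (between the molecules of the two sides, each as the data set optimised it on its own). For the back reaction it gives a reverse barrier of 40.8 kcal/mol in electronic energy at B3LYP-D3/TZVP in the gas phase (above the product as the data set optimised it on its own).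

The verdicts can now be taken item by item. On the position of the saddle point: the blind forecast that the transition state would be late holds: this is a late transition state. On the height: the blind forecast of 52.0 kcal/mol for the barrier in electronic energy at B3LYP-D3/TZVP in the gas phase (above the reactant as the data set optimised it on its own) came out 12.9 kcal/mol too low. On the bond to nitrogen: the blind forecast of 1.90 Å for C8-N7 at the transition state came out 0.24 Å too short. On the bond to oxygen: the forecast of 1.95 Å for C8-O9 came out 0.50 Å too short.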